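`N[C:9](=[O:6])[OH:5].CC=[C:8]=[CH2:1]`

Six atoms make up the ring in which the bonds change at the saddle point: C1, H5, O5, C9, O6 and C8. Four of them come from the acid `NC(=O)O`, written with labels as `N[C:9](=[O:6])[OH:5]`. The other two, C1 and C8, are the terminal methylene carbon and the central carbon of the allene `[CH2:1]=[C:8]=CC`.

What must happen for these two molecules to become `C/C=[C:8](\[CH3:1])[O:6][C:9](N)=[O:5]`? The drawn structures show it bond by bond. O5-H5 breaks, and C1-H5 forms, so the methylene end turns into a methyl group. C8-O6 forms, which ties the former carbonyl oxygen to the central carbon. C1-C8 drops to a single bond. Within the acid, C9-O6 drops to a single bond and C9-O5 rises to a double bond, so the two oxygen atoms exchange their roles. The other double bond of the allene stays where it was and carries the methyl group in the product.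

At which level were the structures found, and how are the energies counted? For everything below, the level is B3LYP-D3(BJ)/def2-SVP in the gas phase and the energies are given in electronic energy, unless something else is named; a barrier is counted from the separated molecules.

How high is the climb to this ring at the level of the geometries? The calculation gives a barrier of 36.7 kcal/mol in electronic energy above the separated molecules at B3LYP-D3(BJ)/def2-SVP in the gas phase.

What does the number become when the dispersion term is left out and all else is kept? The calculation then gives a barrier of 41.6 kcal/mol in electronic energy above the separated molecules at B3LYP/def2-SVP//B3LYP-D3(BJ)/def2-SVP in the gas phase. Stated as a difference, at B3LYP-D3(BJ)/def2-SVP, in electronic energy, the D3(BJ) dispersion term lowers the barrier, counted from the separated molecules, by 4.9 kcal/mol.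

What comes out on the same structures at the next level in the series? Here the calculation gives a barrier of 42.4 kcal/mol in electronic energy above the separated molecules at M06-2X/def2-TZVP//B3LYP-D3(BJ)/def2-SVP in the gas phase. Against the geometries' own level, going from B3LYP-D3(BJ)/def2-SVP to M06-2X/def2-TZVP//B3LYP-D3(BJ)/def2-SVP, in electronic energy in the gas phase, raises the barrier, counted from the separated molecules, by 5.7 kcal/mol.

One level remains, again as single points on the same structures. How high is the saddle point there? The calculation gives a barrier of 41.2 kcal/mol in electronic energy above the separated molecules at ωB97M-V/def2-TZVP//B3LYP-D3(BJ)/def2-SVP in the gas phase. Set against the starting value, going from B3LYP-D3(BJ)/def2-SVP to ωB97M-V/def2-TZVP//B3LYP-D3(BJ)/def2-SVP, in electronic energy in the gas phase, raises the barrier, counted from the separated molecules, by 4.4 kcal/mol.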